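`CCOC[C@@:8]1([Cl:9])[N:2]=[N:3]1`

For the bonds C8-N2 and C8-N3 in `CCOC[C@@:8]1([Cl:9])[N:2]=[N:3]1>>CCOC[C:8][Cl:9].[N:2]#[N:3]`, which are broken, which are made, and which molecules stand on each side? The step drawn here, read from left to right, is a loss of dinitrogen from a diazirine to a carbene. C8-N2 and C8-N3 are the two bonds that break, and the drawing has no new bond between any pair of atoms. The reactant `CCOC[C@@:8]1([Cl:9])[N:2]=[N:3]1` is a three-membered ring of one carbon and two nitrogens, with a double bond drawn between the nitrogens. At the ring carbon C8 sit the chlorine Cl9 and an ethoxymethyl chain, attached through its methylene end. On the product side stand two separate molecules. One is `[N:2]#[N:3]`, dinitrogen, made of N2 and N3 alone; N2-N3 is drawn as a double bond on the left and as a triple bond on the right. The other is `CCOC[C:8][Cl:9]`, the carbene, where C8 is drawn with no formal charge, and both nitrogens are gone from it. In this class one molecule becomes two; a single level serves throughout, B3LYP-D3(BJ)/def2-SVP in the gas phase, for geometries and harmonic frequencies too; each reaction energy is the difference between the separate, relaxed molecules of the two sides: what the product side has, less what the reactant side has; each species counts as an ideal gas at 1 atm, 298.15 K. This step's reaction energy: 13.3 kcal/mol in electronic energy, -1.1 kcal/mol in free energy; the correction is -14.4 kcal/mol. -11.4 kcal/mol is the entropy term by itself: splitting one molecule into two trades vibration for translation and rotation; zero-point energy and thermal enthalpy make up the other -3.0 kcal/mol of the correction. Taking every class together, over 8,144 computed steps in which one molecule becomes two, none larger than 24 non-hydrogen atoms, the corrections have their median at -15.1 kcal/mol; -17.1 kcal/mol to -13.3 kcal/mol holds four in five; where no class is known, take 15.1 kcal/mol off the electronic reaction energy and keep a margin of 2.0 kcal/mol. That margin comes from the steps counted, most of which lose a small molecule, and does not hold for every class: many steps that split a molecule take off about 18 kcal/mol. Set apart as this class, 107 counted steps show a median correction of -14.3 kcal/mol, with -14.8 kcal/mol to -12.9 kcal/mol for four in five; the step told here stands inside that range. The finer rule puts the reaction energy in free energy of a further step of the class at its electronic reaction energy less 14.3 kcal/mol, margin 1.4 kcal/mol, as far as that range reaches from the median; the two margins come from how far the corrections scatter; the error of the level itself is in neither. On this step the coarser rule gives -1.8 kcal/mol against -1.1 kcal/mol computed: 0.7 kcal/mol apart, inside the coarser rule's margin of 2.0 kcal/mol. Worked with the class's median, 13.3 kcal/mol less 14.3 kcal/mol comes to -1.0 kcal/mol, 0.1 kcal/mol from the computed -1.1 kcal/mol, inside the class's margin of 1.4 kcal/mol; on this step the class's rule is the closer of the two. This step's electronic reaction energy is better taken from ωB97M-V/def2-TZVP, which on the same geometries gives +7.1 kcal/mol.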